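`C[CH2:4][O:9]/[N:5]=[CH:8]\O`

You have two bonds to deal with here: C4-N5 has to be made and C4-O9 has to be broken, in `C[CH2:4][O:9]/[N:5]=[CH:8]\O>>C[CH2:4]/[N+:5]([O-:9])=[CH:8]/O`. The bonds that change in this step: a carbon-nitrogen bond forms and a carbon-oxygen bond breaks; the members of its class, steps that start from one molecule, drawn from two public data sets and recomputed here, share this pattern. Membership goes by the changing bonds and by which of them share an atom, not by what else the molecule bears; the largest member has 10 non-hydrogen atoms.

What do you start from? The reactant is an open chain with no formal charge. Begin at the ethyl group, where a methyl carbon is joined to the methylene carbon C4. C4 carries two hydrogens, and its bond to O9 links the ethyl group to the rest of the chain. O9 is joined on its other side to N5, which gives the backbone an oxygen-nitrogen link with the ethyl group on its oxygen end. N5 bears no hydrogen and is tied to C8 by a double bond. C8 ends the chain and carries one hydrogen and a hydroxyl group.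

What has to happen at C4? The ethyl group has to shift between two atoms that are directly bonded, from O9 to N5. What is new in the product? The new C4-N5 bond gives N5 three neighbours, C4, O9 and C8, and a formal positive charge. O9 is now a terminal oxygen, bonded to N5 alone, with a formal negative charge. C4 now bears nitrogen in place of oxygen.

Electronic energies in the gas phase, barriers from the minimum at the reactant end of the path; both levels on geometries from B3LYP-D3(BJ)/def2-SVP. The barrier of this step: 78.0 kcal/mol at B3LYP-D3(BJ)/def2-SVP; 77.9 kcal/mol at ωB97M-V/def2-TZVP; the move, -0.1 kcal/mol. Its class, 120 steps computed alike, has a median of -0.6 kcal/mol for that change, with eight of ten from -2.1 kcal/mol to +3.6 kcal/mol: this step lies inside that span. The class's median move, -0.6 kcal/mol, is smaller than the allowance, so it is the allowance that counts; for a next step of this class computed alike, add the class's median to its barrier at B3LYP-D3(BJ)/def2-SVP and allow 4.2 kcal/mol either way for the barrier at ωB97M-V/def2-TZVP: the sum lay that near in eight of ten or more of the steps counted. With nothing added this step's barrier at B3LYP-D3(BJ)/def2-SVP lies 0.1 kcal/mol from the one at ωB97M-V/def2-TZVP; the class's median brings it to 77.4 kcal/mol, which is 0.5 kcal/mol off: within the allowance; here the barrier at B3LYP-D3(BJ)/def2-SVP taken as it is lies nearer than the sum. The 120 steps counted include this step.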